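Both paths begin from the same pair of molecules, `CC(=O)/[CH:2]=[N+:4](/C)[O-:9]` and `CO[C:1]#[C:6]C`. In the partner that holds nitrogen, C2 carries the acetyl group and a hydrogen and is doubly bonded to N4; N4 carries a methyl group and O9, with a formal positive charge on N4 and a formal negative charge on O9. In the other partner a triple bond joins C1, which carries the methoxy group, to C6, which carries a methyl group. Whichever way the two molecules meet, the skeleton changes in the same manner: C2 and O9, the two ends of the three-atom unit, each take up one of the two alkyne carbons, two new bonds form, and a ring of five atoms closes that holds C2, N4, O9, C1 and C6. On both paths C2-N4 drops to a single bond and C1-C6 drops to a double bond. The transition states share their shape as well: in each the reacting atoms form a ring of five atoms, and in each the acetyl carbonyl group is s-trans to the C2-N4 bond.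

The paths part at one choice, which alkyne carbon goes to which end. On the methoxy-bearing carbon at oxygen path, C2-C6 and O9-C1 form, and C1 ends up bonded to O9, as in `CO[C:1]1=[C:6](C)[C@@H:2](C(C)=O)[N:4](C)[O:9]1`. On the methoxy-bearing carbon at carbon path, C2-C1 and O9-C6 form, and C1 ends up bonded to C2, as in `COC1=C(C)ON(C)[C@H]1C(C)=O`.

Three questions are open. What do the new bonds look like at each transition state? How high does each barrier stand? And what distinguishes one transition state from the other?

Take the bonds. Charges are IAO charges and bond orders are Wiberg bond orders in the IAO basis, at B3LYP-D3(BJ)/def2-SVP. In the optimised structures, C2-C6 stands at 31% of its change in bond order at the transition state of the methoxy-bearing carbon at oxygen path, and O9-C1 stands at 26% of its change in bond order. The same measure applies to the other pair of bonds: in the calculation, C2-C1 stands at 33% of its change in bond order at the transition state of the methoxy-bearing carbon at carbon path, and O9-C6 stands at 28% of its change in bond order. The transition state is early in both paths.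

Now the energies. Barriers are counted from the complex of the two partners; unless something else is named they are given in electronic energy, in the gas phase, at ωB97M-V/def2-TZVP//B3LYP-D3(BJ)/def2-SVP. On that footing, from the methoxy-bearing carbon at carbon path to the methoxy-bearing carbon at oxygen path the barrier in electronic energy above the complex of the two partners at ωB97M-V/def2-TZVP//B3LYP-D3(BJ)/def2-SVP in the gas phase goes down by 3.2 kcal/mol, from 20.7 kcal/mol to 17.5 kcal/mol. The methoxy-bearing carbon at oxygen path is favoured over the methoxy-bearing carbon at carbon path, of the paths computed.

The geometry optimisation carries energies of its own, and the reader may set them beside those figures. The calculation comes to a 19.8 kcal/mol barrier in electronic energy above the complex of the two partners at B3LYP-D3(BJ)/def2-SVP in the gas phase on the methoxy-bearing carbon at carbon path. Beside that stands a 15.9 kcal/mol barrier in electronic energy above the complex of the two partners at B3LYP-D3(BJ)/def2-SVP in the gas phase on the methoxy-bearing carbon at oxygen path.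

The two ring products are separate structures with energies of their own. In the calculation, the reaction energy in electronic energy between the minima at the two ends of the path at ωB97M-V/def2-TZVP//B3LYP-D3(BJ)/def2-SVP in the gas phase on the methoxy-bearing carbon at oxygen path, -52.6 kcal/mol, is lower than that on the methoxy-bearing carbon at carbon path, -45.1 kcal/mol.

What, then, distinguishes the two transition states? The charges offer a comparison atom by atom. At C2, the atom that receives an alkyne carbon on both paths, the charge on C2 at the transition state of the methoxy-bearing carbon at carbon path, -0.09 e, and that at the transition state of the methoxy-bearing carbon at oxygen path, -0.08 e, are about the same. Next come the alkyne carbons themselves. These two atoms carry a charge of 0.17 e on C1 at the transition state of the methoxy-bearing carbon at oxygen path and a charge of -0.14 e on C6. The same atoms carry a charge of 0.08 e on C1 at the transition state of the methoxy-bearing carbon at carbon path and a charge of -0.08 e on C6.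

O9 remains. It bears the formal negative charge in the starting molecule and gains a new bond on both paths. Here the charge on O9 at the transition state of the methoxy-bearing carbon at oxygen path, -0.47 e, is more negative than that at the transition state of the methoxy-bearing carbon at carbon path, -0.42 e. Does the charge on O9 go along with the barrier in this pair?

In this pair the lower barrier in electronic energy above the complex of the two partners at ωB97M-V/def2-TZVP//B3LYP-D3(BJ)/def2-SVP in the gas phase goes with the more negative charge on O9 at the transition state.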